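`C[C:8](=[CH2:6])[CH-:1][N+:5](Cc1ccccc1)=[CH2:3]>>C[C:8]1=[CH:1][N:5](Cc2ccccc2)[CH2:3][CH2:6]1`

`COc1ccc([N+:5]([CH-:1][C:8](C)=[CH2:6])=[CH2:3])cc1>>COc1ccc([N:5]2[CH:1]=[C:8](C)[CH2:6][CH2:3]2)cc1`

The two reactions shown share their class: either one, taken from left to right as drawn, is a 1,5-electrocyclisation of a C-vinyl azomethine ylide.

The benzyl member and the 4-methoxyphenyl member start from the same open chain of five atoms, C6, C8, C1, N5 and C3, with a methyl group on C8. On the left-hand side of each reaction, C6 is joined to C8 by a double bond and N5 to C3 by another; N5 bears a formal positive charge and C1 a formal negative charge. The right-hand side of each holds a five-membered ring of these same atoms and no formal charges. The new bond is C3-C6, which closes the ring. C1-C8 rises to a double bond. N5-C3 drops to a single bond, and C8-C6 drops to a single bond. No atoms bonded on the left-hand side are parted on the right-hand side. The one group that is changed stands on N5. The benzyl member has a benzyl group there, attached through its methylene carbon. The 4-methoxyphenyl member has a 4-methoxyphenyl group there, attached directly through a ring carbon, with the methoxy group opposite N5 on that ring. On both sides the group stays on N5, an atom whose bond to C3 changes, and on the right-hand side N5 is a ring atom.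

Only the level changes; the reaction energies stay electronic and in the gas phase; for both members the reaction energy is taken between the reactant and the product, each at its lowest located minimum, right-hand side less left-hand side; at neither level is a structure relaxed again: reactants and products stand as optimised at B3LYP-D3(BJ)/def2-SVP; lower means more negative or less positive, and a lower member is named only where the two differ by more than 1.0 kcal/mol. Taken at B3LYP/def2-SVP, the reaction energy is -40.1 kcal/mol in the benzyl member's case and -43.3 kcal/mol in the 4-methoxyphenyl member's: a difference of 3.2 kcal/mol, and the 4-methoxyphenyl member lies lower. The benzyl member's reaction energy at B3LYP-D3(BJ)/def2-SVP amounts to -39.4 kcal/mol, the 4-methoxyphenyl member's to -43.1 kcal/mol: a difference of 3.7 kcal/mol, and the 4-methoxyphenyl member lies lower. On paper, the 4-methoxyphenyl member's reaction forwards and the benzyl member's backwards add up to an exchange, whose energy is the 4-methoxyphenyl member's reaction energy less the benzyl member's. The shifts from B3LYP/def2-SVP to B3LYP-D3(BJ)/def2-SVP are +0.7 kcal/mol (the benzyl member) and +0.2 kcal/mol (the 4-methoxyphenyl member); that takes the difference from -3.2 kcal/mol to -3.7 kcal/mol: a change of 0.5 kcal/mol. From 112 reactions of this class 154 pairs were formed and counted: 0.2 kcal/mol is the median size of a difference's change, 0.6 kcal/mol that of a reaction energy's shift; in eight pairs out of ten the change is 0.8 kcal/mol or less; of 129 pairs with a lower member at B3LYP/def2-SVP, that member is still the lower at B3LYP-D3(BJ)/def2-SVP in 126, the other one in none, and the call is too close in 3; the pairs counted for the class include this pair. For one more pair from the class, take the difference as it stands at B3LYP/def2-SVP and use that value at B3LYP-D3(BJ)/def2-SVP: eight pairs out of ten stay within 0.8 kcal/mol; the lower member stays the lower in 126 of 129 pairs that can be ranked; one reaction energy alone shifts by 0.6 kcal/mol in the median, at least double the 0.2 kcal/mol of a difference; what is measured is the change of level, not the error of either level. For this pair the rule is off by 0.5 kcal/mol, a miss within the 0.8 kcal/mol that covers eight pairs in ten; and the 4-methoxyphenyl member keeps the lower reaction energy from B3LYP/def2-SVP to B3LYP-D3(BJ)/def2-SVP.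

How often such an estimate holds was counted on some computed cases of the class; for further cases it may hold less often.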